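Take the reaction as drawn, and read off the groups that sit on and next to its reacting atoms: `COC[C:4](=[O:8])[Si:3](C)(C)C>>COC[C:4][O:8][Si:3](C)(C)C`. The step drawn here, read from left to right, is a 1,2-shift of silicon from carbon to oxygen in an acylsilane.

What does C4 carry on the left? You see three neighbours: O8 through a double bond, Si3 through a single bond, and the methylene carbon of a methoxymethyl chain. So C4 is a carbonyl carbon with no hydrogen on it. What sits on Si3? Three methyl groups, with C4 as the fourth neighbour, which gives you a trimethylsilyl group on the carbonyl carbon. O8 has one neighbour, C4. Next to the reacting atoms stands the methylene group, and beyond it the ether oxygen with its methyl group; neither of these has a label, and that chain stands unchanged on both sides. The molecule holds no ring, and you will find none on the right either. Neither side carries a formal charge.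

Which bonds change between the labelled atoms? Three of them. The Si3-O8 bond forms. The Si3-C4 bond breaks. The C4-O8 bond drops to a single bond.

What is new on the right, in `COC[C:4][O:8][Si:3](C)(C)C`? Silicon now stands on O8 and keeps its three methyl groups, O8 bears two single bonds, and C4 has two neighbours, O8 and the methylene carbon, with no hydrogen and no charge drawn on it.

Counted from the reactant at its lowest located minimum: electronic energies, gas phase, geometries from B3LYP-D3(BJ)/def2-SVP throughout. +0.9 kcal/mol: by so much this step's barrier moves from B3LYP/def2-SVP, 38.8 kcal/mol, to B3LYP-D3(BJ)/def2-SVP, 39.7 kcal/mol. Of its class 41 steps are computed alike: for them that move has a median of +1.4 kcal/mol, and eight of ten lie between +0.5 kcal/mol and +2.1 kcal/mol: this step lies inside that span. In eight of ten or more of these steps the class's median, added to the barrier at B3LYP/def2-SVP, gave the barrier at B3LYP-D3(BJ)/def2-SVP to within 0.9 kcal/mol: on a next step of the class computed alike allow for that much. For this step the sum is 40.2 kcal/mol and the barrier at B3LYP-D3(BJ)/def2-SVP 39.7 kcal/mol: 0.5 kcal/mol apart, within the allowance; without the median added the miss is 0.9 kcal/mol; this step is itself among the 41 steps counted.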